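`C=C[N:1]=[N+:8]=[N-:6].C/[CH:2]=[CH:5]\OC(F)(F)F`

The question is what replacing the vinyl group on N1 of an azide by a methylsulfonyl group does to the barrier of its addition across the alkene `C/[CH:2]=[CH:5]\OC(F)(F)F`. The vinyl azide `C=C[N:1]=[N+:8]=[N-:6]` and the methylsulfonyl azide `CS(=O)(=O)[N:1]=[N+:8]=[N-:6]` each carry their group on N1, next to N8, with N6 at the open end of the chain. On the alkene, C5 bears the oxygen that carries the trifluoromethyl group, and C2 bears the methyl group. The two reactions as drawn are `C=C[N:1]=[N+:8]=[N-:6].C/[CH:2]=[CH:5]\OC(F)(F)F>>C=C[N:1]1[N:8]=[N:6][C@@H:2](C)[C@H:5]1OC(F)(F)F` and `CS(=O)(=O)[N:1]=[N+:8]=[N-:6].C/[CH:2]=[CH:5]\OC(F)(F)F>>CS(=O)(=O)[N:1]1[N:8]=[N:6][C@@H:2](C)[C@H:5]1OC(F)(F)F`. Two bonds form, N1-C5 and N6-C2, and the drawn product has a five-membered ring of N1, N8, N6, C2 and C5. The varied group sits directly on an atom that gains a bond, and the alkene is the same in both reactions.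

From these structures the forecaster reasoned that the oxygen on C5 pushed density into the double bond. It expected the filled alkene orbital to interact chiefly with the empty azide orbital. Whatever lowered the azide's acceptor level should then speed the reaction. The forecaster argued that the methylsulfonyl group would pull density from the azide and lower that orbital. The vinyl group was thought to stabilize the azide by conjugation and to do little for the acceptor level. The forecaster concluded that the methylsulfonyl member would have the clearly lower barrier, and it guessed a definite size for the gap.

The level is ωB97M-V/def2-TZVP//B3LYP-D3(BJ)/def2-SVP in the gas phase, the energies are given in electronic energy and a barrier is counted from the separated molecules, unless something else is named. The blind forecast that the methylsulfonyl member would have the lower barrier does not hold: the barrier in electronic energy above the separated molecules at ωB97M-V/def2-TZVP//B3LYP-D3(BJ)/def2-SVP in the gas phase for the methylsulfonyl member, 23.2 kcal/mol, is higher than that for the vinyl member, 21.6 kcal/mol. On the size of the gap, the blind forecast of 4.0 kcal/mol for the gap by which the methylsulfonyl member would lie below the other, both barriers taken in electronic energy above the separated molecules at ωB97M-V/def2-TZVP//B3LYP-D3(BJ)/def2-SVP in the gas phase, came out 5.6 kcal/mol too large. Member against member, the barrier in electronic energy above the separated molecules at ωB97M-V/def2-TZVP//B3LYP-D3(BJ)/def2-SVP in the gas phase of the vinyl member lies 1.6 kcal/mol below that of the methylsulfonyl member.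

What do the two transition states look like? By bond order is meant the Wiberg bond order in the IAO basis, by charge the IAO charge, at B3LYP-D3(BJ)/def2-SVP. The change stands on N1, and the bond to ask about next is N1-C5, with N6-C2 at the other end of the forming ring. For these two new bonds and the atoms around them, the two members are about the same in the share of its change in bond order that N1-C5 has made, the share of its change in bond order that N6-C2 has made, the charge on N6, the charge on C5 and the charge on C2, all at the transition state. The optimised structures differ at the atom that carries the group: the charge on N1 at the transition state of the vinyl member, -0.19 e, is more positive than that at the transition state of the methylsulfonyl member, -0.49 e. Within the methylsulfonyl member, N6-C2 is further along than N1-C5 at the transition state of the methylsulfonyl member. As for the place on the path, the transition state is early in both members. At the end of the step, the reaction energy in electronic energy between the separate, relaxed molecules of the two sides at ωB97M-V/def2-TZVP//B3LYP-D3(BJ)/def2-SVP in the gas phase for the methylsulfonyl member, -32.2 kcal/mol, is higher than that for the vinyl member, -35.0 kcal/mol. Finally, in the calculation, the barrier in electronic energy above the separated molecules at B3LYP-D3(BJ)/def2-SVP in the gas phase for the methylsulfonyl member, 15.0 kcal/mol, and that for the vinyl member, 14.6 kcal/mol, are about the same.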